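In `CN1[CH2:9][C:5](c2ccc(C#N)cc2)=[C:4](C)[CH2:1]1>>Cn1[cH:9][c:5](-c2ccc(C#N)cc2)[c:4](C)[cH:1]1.[H][H]`, H9-H1 has to be made, while H9-C9 and C1-H1 have to be broken. The step drawn here, read from left to right, is a loss of dihydrogen from a five-membered ring (a 1,4-elimination across the ring). The reactant, `C[C:4]1=[C:5](c2ccc(C#N)cc2)[CH2:9]N(C)[CH2:1]1`, is a ring of one nitrogen and four carbons, and the nitrogen carries a methyl group. Going round the ring from the nitrogen, the atoms are C9, C5, C4 and C1, and C1 closes back onto the nitrogen. C9 and C1 are the two ring methylene carbons, each bonded directly to the nitrogen. C9 holds H9 and one unnamed hydrogen, and C1 holds H1 and one unnamed hydrogen. C5 and C4 are the two alkene carbons, and neither carries a hydrogen. C5 bears a para-cyanophenyl group and C4 bears a methyl group. The two departing hydrogens start on different carbons, separated in the ring by the nitrogen on one side and by C5 and C4 on the other. They leave as one molecule of dihydrogen, `[H][H]`. The two unnamed hydrogens stay on their carbons. Inside the ring, C9-C5 rises to a double bond, C4-C1 rises to a double bond, and C5-C4 drops to a single bond. The product, `C[c:4]1[cH:1]n(C)[cH:9][c:5]1-c1ccc(C#N)cc1`, is a pyrrole, and what is new in it is this pair of double bonds, with C9 and C1 now bearing one hydrogen each. Both barriers are electronic energies in the gas phase, counted from the reactant at its lowest located minimum, on geometries from B3LYP-D3(BJ)/def2-SVP. 47.0 kcal/mol at B3LYP/def2-SVP, 45.4 kcal/mol at B3LYP-D3(BJ)/def2-SVP: this step's barrier moves by -1.6 kcal/mol between the two. Its class, 159 steps computed alike, has a median of -1.5 kcal/mol for that change, with eight of ten from -2.1 kcal/mol to -0.9 kcal/mol: this step lies inside that span. Add the class's median to a barrier at B3LYP/def2-SVP: in eight of ten or more of these steps the sum lay within 0.6 kcal/mol of the barrier at B3LYP-D3(BJ)/def2-SVP; on a next step of the class allow for as much. For this step too the sum came within the allowance: 45.5 kcal/mol, 0.1 kcal/mol from its barrier at B3LYP-D3(BJ)/def2-SVP; taken as it is, the barrier at B3LYP/def2-SVP misses that at B3LYP-D3(BJ)/def2-SVP by 1.6 kcal/mol; this step is itself among the 159 steps counted.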